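Student: When someone quotes "the barrier" for this cycloaddition, which number do they mean?

Tutor: Begin with the bonds. In `CC[C:6](C)=[N+:7]=[N-:2].C[C:1]#[C:5]Br>>CC[C@@:6]1(C)[N:7]=[N:2][C:1](C)=[C:5]1Br` the new bonds are C6-C5 and N2-C1, both of which form. The diazo compound `CC[C:6](C)=[N+:7]=[N-:2]` supplies C6, N7 and N2, and the bromoalkyne `C[C:1]#[C:5]Br` supplies C1 and C5. C5-C1 drops to a double bond and C6-N7 drops to a single bond. The reacting atoms form a ring of five at the transition state, and the product `CC[C@@]1(C)N=NC(C)=C1Br` keeps that ring. There is one saddle point. How high does it stand, and how does the figure depend on the kind of energy and on the level at which it is evaluated?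

A convention comes before any number: the level is ωB97M-V/def2-TZVP//B3LYP-D3(BJ)/def2-SVP in the gas phase and the energies are given in electronic energy, unless something else is named; a barrier is counted from the separated molecules. With that fixed, the saddle point stands at a 9.8 kcal/mol barrier in electronic energy above the separated molecules at ωB97M-V/def2-TZVP//B3LYP-D3(BJ)/def2-SVP in the gas phase.

Now walk through the kinds of energy. Including the vibrational ground state yields a 10.8 kcal/mol barrier in electronic energy with zero-point energy above the separated molecules at ωB97M-V/def2-TZVP//B3LYP-D3(BJ)/def2-SVP in the gas phase. The enthalpy of activation is the difference in enthalpy between the transition state and the starting molecules, that is, the electronic energy difference with zero-point and thermal terms included. For this step the calculation arrives at a 10.3 kcal/mol barrier in enthalpy above the separated molecules at ωB97M-V/def2-TZVP//B3LYP-D3(BJ)/def2-SVP in the gas phase. What does the step to free energy do? As computed, going from electronic energy to free energy (harmonic, 1 atm) at B3LYP-D3(BJ)/def2-SVP in the gas phase raises the barrier, counted from the separated molecules, by 13.3 kcal/mol. The resulting figure is a 23.1 kcal/mol barrier in free energy (harmonic, 1 atm) above the separated molecules at ωB97M-V/def2-TZVP//B3LYP-D3(BJ)/def2-SVP in the gas phase. Changing the standard state leads to a 21.2 kcal/mol barrier in free energy (harmonic, 1 M) above the separated molecules at ωB97M-V/def2-TZVP//B3LYP-D3(BJ)/def2-SVP in the gas phase. Treating the low modes differently at the same standard state brings a 21.4 kcal/mol barrier in free energy (low modes after Grimme, 1 M) above the separated molecules at ωB97M-V/def2-TZVP//B3LYP-D3(BJ)/def2-SVP in the gas phase.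

Next, keep the geometries and change the level. Side by side, the barrier in electronic energy above the separated molecules in the gas phase, always with the saddle point and the minima on both sides as optimised at B3LYP-D3(BJ)/def2-SVP, comes to 6.4 kcal/mol at B3LYP-D3(BJ)/def2-SVP, 6.5 kcal/mol at PBE0-D3(BJ)/def2-SVP, 12.7 kcal/mol at ωB97X-D/def2-TZVP and 9.8 kcal/mol at ωB97M-V/def2-TZVP. Against the level of the geometry itself, going from B3LYP-D3(BJ)/def2-SVP to PBE0-D3(BJ)/def2-SVP//B3LYP-D3(BJ)/def2-SVP, in electronic energy in the gas phase, moves the barrier, counted from the separated molecules, by 0.1 kcal/mol, which counts as about the same. For the other functional, going from B3LYP-D3(BJ)/def2-SVP to ωB97X-D/def2-TZVP//B3LYP-D3(BJ)/def2-SVP, in electronic energy in the gas phase, raises the barrier, counted from the separated molecules, by 6.3 kcal/mol.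

One value remains, and it returns to the level we began with. With the low modes treated separately, the calculation finds a 23.3 kcal/mol barrier in free energy (low modes after Grimme, 1 atm) above the separated molecules at ωB97M-V/def2-TZVP//B3LYP-D3(BJ)/def2-SVP in the gas phase.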